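In `C=C/C=C/[c:3]1o[cH:1][cH:5][cH:9]1` a five-membered ring holds one oxygen and four carbons. The oxygen is bonded to C3 and to C1. C3 carries a butadienyl chain with two double bonds of its own; C1 carries only a hydrogen. C9 and C5 lie between these two carbons on the side of the ring away from the oxygen. The other molecule is ethene, `[CH2:8]=[CH2:4]`, with two methylene ends, C8 and C4.

What has to change to reach `C=C/C=C/[C@@:3]12O[C@@H:1]([CH:5]=[CH:9]1)[CH2:4][CH2:8]2`? Two new bonds form, C3-C8 and C1-C4. Within the old ring, C3-C9 drops to a single bond and C5-C1 drops to a single bond, while C9-C5 rises to a double bond. In ethene, C8-C4 drops to a single bond. The side chain on C3 is drawn the same on both sides, and the oxygen ends up as a bridge between C3 and C1.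

Which atoms take part at the saddle point? The reacting atoms C3, C9, C5, C1, C4 and C8 form a ring of six atoms there.

How high is this saddle point, and how does the number depend on the level that is asked? A convention comes before any energy: what follows is electronic energy at B3LYP-D3(BJ)/def2-SVP in the gas phase wherever nothing else is named, with each barrier counted from the separated molecules. The saddle point and the minima on both sides were optimised at that level, and every other level is a single point on those geometries.

For the geometry's own level the result is a barrier in electronic energy above the separated molecules at B3LYP-D3(BJ)/def2-SVP in the gas phase that comes to 22.0 kcal/mol. What do the other levels say? The next level in line yields a barrier in electronic energy above the separated molecules at PBE0-D3(BJ)/def2-TZVP//B3LYP-D3(BJ)/def2-SVP in the gas phase that comes to 20.1 kcal/mol. Then come three levels that share a functional's name and differ in basis set. The one with the geometry's own basis set has a barrier in electronic energy above the separated molecules at ωB97X-D/def2-SVP//B3LYP-D3(BJ)/def2-SVP in the gas phase that comes to 23.1 kcal/mol. With the next basis set the calculation finds a barrier in electronic energy above the separated molecules at ωB97X-D/6-311+G(d,p)//B3LYP-D3(BJ)/def2-SVP in the gas phase that comes to 24.6 kcal/mol. The remaining level returns a barrier in electronic energy above the separated molecules at ωB97X-D/def2-TZVP//B3LYP-D3(BJ)/def2-SVP in the gas phase that comes to 26.1 kcal/mol.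

How does the product stand against the two separate reactants? At the geometry's own level the computed value is a reaction energy in electronic energy between the separate, relaxed molecules of the two sides at B3LYP-D3(BJ)/def2-SVP in the gas phase that comes to -4.7 kcal/mol. The second level has a reaction energy in electronic energy between the separate, relaxed molecules of the two sides at PBE0-D3(BJ)/def2-TZVP//B3LYP-D3(BJ)/def2-SVP in the gas phase that comes to -11.3 kcal/mol. The three others bring in turn a reaction energy in electronic energy between the separate, relaxed molecules of the two sides at ωB97X-D/def2-SVP//B3LYP-D3(BJ)/def2-SVP in the gas phase that comes to -11.9 kcal/mol, a reaction energy in electronic energy between the separate, relaxed molecules of the two sides at ωB97X-D/6-311+G(d,p)//B3LYP-D3(BJ)/def2-SVP in the gas phase that comes to -10.6 kcal/mol and a reaction energy in electronic energy between the separate, relaxed molecules of the two sides at ωB97X-D/def2-TZVP//B3LYP-D3(BJ)/def2-SVP in the gas phase that comes to -8.4 kcal/mol.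

Which way, and by how much, does each level shift the barrier against the geometry's own? Going from B3LYP-D3(BJ)/def2-SVP to PBE0-D3(BJ)/def2-TZVP//B3LYP-D3(BJ)/def2-SVP, in electronic energy in the gas phase, lowers the barrier, counted from the separated molecules, by 1.9 kcal/mol. Going from B3LYP-D3(BJ)/def2-SVP to ωB97X-D/def2-SVP//B3LYP-D3(BJ)/def2-SVP, in electronic energy in the gas phase, raises the barrier, counted from the separated molecules, by 1.1 kcal/mol. Going from B3LYP-D3(BJ)/def2-SVP to ωB97X-D/6-311+G(d,p)//B3LYP-D3(BJ)/def2-SVP, in electronic energy in the gas phase, raises the barrier, counted from the separated molecules, by 2.5 kcal/mol. Going from B3LYP-D3(BJ)/def2-SVP to ωB97X-D/def2-TZVP//B3LYP-D3(BJ)/def2-SVP, in electronic energy in the gas phase, raises the barrier, counted from the separated molecules, by 4.1 kcal/mol.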